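The ring of reacting atoms at the saddle point of `[N-:2]=[N+:7]=[O:8].CO[C:9]1=[CH:5]CCCC1>>CO[C@:9]12CCCC[C@H:5]1[N:2]=[N:7][O:8]2` holds five atoms: N2, N7, O8, C9 and C5. The step drawn here, read from left to right, is a 1,3-dipolar cycloaddition of nitrous oxide to an alkene. The three-atom partner, `[N-:2]=[N+:7]=[O:8]`, is a chain with N7 in the middle and with N2 and O8 at its ends. As drawn, double bonds join N2 to N7 and N7 to O8; N2 carries a formal negative charge, N7 a formal positive charge, and O8 no formal charge. The alkene, `CO[C:9]1=[CH:5]CCCC1`, is a cyclohexene: six carbon atoms in a ring, with the double bond between C9 and C5. C9 bears a methoxy group, attached through its oxygen, and a ring methylene group; it carries no hydrogen. C5 bears one hydrogen and a ring methylene group. The four ring atoms beyond C9 and C5 are all methylene groups. The ends of the chain meet the ends of the double bond: O8 attaches to C9, the carbon with the methoxy group, and N2 attaches to C5, the carbon with the hydrogen. O8-C9 forms, and N2-C5 forms. O8-N7 drops to a single bond. C9-C5 drops to a single bond. Between N2 and N7 a double bond is drawn on both sides of the arrow. No bond is drawn as broken, and every atom of both molecules stands in the one product. The product, `CO[C@:9]12CCCC[C@H:5]1[N:2]=[N:7][O:8]2`, holds a new ring through O8, N7, N2, C5 and C9, which shares C9-C5 with the carbocycle. C9 now bears O8, the methoxy group, C5 and a methylene group; C5 bears N2, C9, its hydrogen and a methylene group. Both carbons are drawn as stereocentres, and no formal charge remains. B3LYP-D3(BJ)/def2-SVP, gas phase, for energies, geometries and harmonic frequencies alike; in this class two molecules meet at the saddle point, and both barriers count from the separated molecules. Added here is the change in zero-point energy, the energy that a molecule's vibrations keep even at absolute zero. This reaction's barrier: 22.9 kcal/mol in electronic energy, 23.6 kcal/mol with zero-point energy; the correction is +0.7 kcal/mol. Over 76 counted reactions of the class: a median of +0.8 kcal/mol, +0.5 kcal/mol to +1.1 kcal/mol for four in five. For a further reaction of the class: its electronic barrier plus 0.8 kcal/mol, margin 0.3 kcal/mol: enough in at least four of five counted reactions. 22.9 kcal/mol plus 0.8 kcal/mol makes 23.7 kcal/mol; computed: 23.6 kcal/mol; the gap, 0.1 kcal/mol, lies inside the margin.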